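`C[CH:1]=[CH2:7].N[CH:8](N)[CH3:2]`

A methyl group sits on C1 of the alkene, next to its terminal carbon C7, and two amino groups sit on C8 of the other molecule, next to its methyl carbon C2: `C[CH:1]=[CH2:7].N[CH:8](N)[CH3:2]>>N[C:8](N)=[CH2:2].C[CH2:1][CH3:7]`. The steps of one class all share one pattern of changing bonds between the same elements; in this step two carbon-hydrogen bonds form, two carbon-hydrogen bonds break, a carbon-carbon single bond becomes a double bond and a carbon-carbon double bond becomes a single bond; the members are steps that start from two molecules, taken from a public data set and computed anew. For the class it counts which bonds change and which of them share an atom, nothing else in the molecules; no member has more than 10 non-hydrogen atoms. Propene, `[CH2:7]=[CH:1]C`, has its double bond between C1 and C7: C1 carries one hydrogen and the methyl group, C7 two hydrogens. The other molecule, `[CH3:2][CH:8](N)N`, is an ethane with both amino groups on one carbon: C8 bears these two groups, the hydrogen H8 and the bond to C2, and C2 bears three hydrogens, among them H2. The alkene takes up one hydrogen atom from each of the two carbons of the diamine. The bond H8-C8 breaks and C1-H8 forms; the bond H2-C2 breaks and C7-H2 forms. C1-C7 drops to a single bond, and C8-C2 rises to a double bond. At the saddle point the reacting atoms C1, C7, H2, C2, C8 and H8 form a ring of six atoms. The products are propane, `C[CH2:1][CH3:7]`, in which C1 now bears the former H8 and C7 bears the former H2, and `[CH2:2]=[C:8](N)N`, a new alkene with both amino groups on C8 and a methylene end at C2. In this class two molecules meet at the saddle point; level, geometries and harmonic frequencies: B3LYP-D3(BJ)/def2-SVP; ideal gases, 298.15 K, 1 atm each; barriers count from the separated molecules. To reach a free energy of activation the electronic barrier is corrected for zero-point energy, for thermal enthalpy and, through minus the temperature times its change, for entropy. The electronic barrier of this step, 41.6 kcal/mol, becomes 50.3 kcal/mol in free energy: the correction amounts to +8.7 kcal/mol. +12.6 kcal/mol is the entropy term by itself: where two molecules moved and turned freely, one unit does so at the saddle point, and the rest has become vibration. 74 steps counted for the class: a median correction of +8.1 kcal/mol, four in five between +7.2 kcal/mol and +9.0 kcal/mol; this step's correction lies inside that range. An estimate for a further step of the class: its electronic barrier and 8.1 kcal/mol on top, give or take 0.9 kcal/mol; at least four counted steps in five bear that out. Tried on this step: 41.6 kcal/mol and 8.1 kcal/mol add up to 49.7 kcal/mol; the calculation gives 50.3 kcal/mol: 0.6 kcal/mol off, inside the margin. On the same geometries the more reliable ωB97M-V/def2-TZVP gives this step an electronic barrier of 52.7 kcal/mol.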